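In `Cc1ccc(/[CH:9]=[CH:7]/[CH2:5][Si:3](F)(F)F)cc1>>Cc1ccc([C@H:9]([CH:7]=[CH2:5])[Si:3](F)(F)F)cc1`, the groups on the reacting atoms can be read directly from the drawing. The reactant is a trifluorosilane: Si3 bears three fluorines and one carbon, the methylene carbon C5. C5 is bonded to C7, a carbon with one hydrogen, and C7 is joined by a double bond to C9. C9 bears one hydrogen and a benzene ring, which has a methyl group para to C9. Across the double bond, C5 and the ring are drawn trans. The silicon group and the ring stand at the two ends of a three-carbon chain, with C7 between them. Reactant and product are isomers, and the reaction moves silicon from one end of this chain to the other: the Si3-C5 bond breaks and the new Si3-C9 bond forms. C5-C7 rises to a double bond, and C7-C9 drops to a single bond. In the product, C5 is a terminal methylene carbon, and C9 is a stereocentre, drawn with one configuration, that now bears silicon, hydrogen, the ring and C7. A card (the numbers of one class's reactions, counted together) of this reaction's class rests on 34 reactions that we have computed ourselves; each is, as drawn, a 1,3-silyl shift of an allylsilane; all of them start from an allylsilane with an (E) group at position 3 and three fluorines on silicon. The level is ωB97M-V/def2-TZVP//B3LYP-D3(BJ)/def2-SVP in the gas phase, the energies are electronic, and a barrier counts from the minimum at the reactant end of the path. 47.0 kcal/mol is the card's median barrier, and 44.6 kcal/mol to 50.2 kcal/mol holds eight of ten of its barriers. With each member left out in turn, the median of the others misses its barrier by 1.5 kcal/mol on the mean and comes within two kcal/mol for 71% of them. The card's estimate for this reaction, made without it, comes to 47.0 kcal/mol. Calculated, this reaction's barrier is 47.5 kcal/mol. Of the card's barriers eight in ten fill a range, and this one lies inside it. By 0.5 kcal/mol the estimate is too low: a miss smaller than the card's mean error, 1.5 kcal/mol. At the saddle point, the card has Si3-C9 between 2.14 Å and 2.20 Å in eight of ten reactions and estimates 2.18 Å; calculated: 2.18 Å; the card has Si3-C5 between 2.15 Å and 2.23 Å in eight of ten reactions and estimates 2.21 Å; calculated: 2.21 Å.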